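The bonds to make and break stand in `C[CH:9]=[CH2:5].O=[C:1]1CN[CH2:2]1>>C[CH:9]1[CH2:5][C:1](=O)CN[CH2:2]1`: you make C9-C2 and C5-C1, and you break C2-C1. Its class: steps of two public data sets, computed anew, in which bonds between the same elements form, break and change their order in the same pattern.

What are the two molecules on the left? One is propene, `[CH2:5]=[CH:9]C`. Its one double bond is C9-C5. C5 is the terminal methylene carbon and bears two hydrogens, while C9 bears one hydrogen and the methyl group. The other is the azetidinone `O=[C:1]1CN[CH2:2]1`, a ring of four atoms: three carbons and one nitrogen. C1 is the carbonyl carbon of this ketone and carries the oxygen by a double bond. C2 is a ring methylene carbon, bonded to C1 on one side and to the ring nitrogen on the other. The nitrogen bears one hydrogen. The remaining ring carbon is a methylene too, bonded to C1 and to the nitrogen, and its bonds stay as drawn.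

Which end of propene goes to which ring carbon? C9, the carbon with the methyl group, is bonded to C2, the ring carbon next to nitrogen. C5, the methylene end, is bonded to the carbonyl carbon C1. C9-C5 drops to a single bond. What happens at the ring nitrogen and at the carbonyl oxygen? Nothing: each keeps its bonds as drawn. In the calculation, the reacting atoms at the saddle point make up a ring of four atoms: C9, C5, C1 and C2.

The product, `C[CH:9]1[CH2:2]NC[C:1](=O)[CH2:5]1`, has a new ring of six atoms, five carbons and one nitrogen, with the two propene carbons inserted between C1 and C2.

On geometries from B3LYP-D3(BJ)/def2-SVP throughout: electronic energies in the gas phase, with barriers from the separated molecules. Between M06-2X/def2-TZVP and ωB97M-V/def2-TZVP this step's barrier moves by +1.3 kcal/mol: from 49.8 kcal/mol to 51.1 kcal/mol. In its class, 189 steps computed alike, the same change comes to +0.1 kcal/mol in the median and to between -1.0 kcal/mol and +1.5 kcal/mol in eight of ten: this step lies inside that span. The class's median move, +0.1 kcal/mol, is small: what counts on a next step of this class computed alike is the allowance: the barrier at M06-2X/def2-TZVP with the median added came within 1.4 kcal/mol of the barrier at ωB97M-V/def2-TZVP in eight of ten or more of these steps. This step's own sum, 49.9 kcal/mol, misses its barrier at ωB97M-V/def2-TZVP by 1.2 kcal/mol: within the allowance; with nothing added the two barriers lie 1.3 kcal/mol apart; this step is itself among the 189 steps counted.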